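Which bonds form and which break in the reaction `CN=[C:5]=[N:3]C.FC(F)[C:7](=[O:6])[OH:9]>>C/N=[C:5](/[NH:3]C)[O:6][C:7](C(F)F)=[O:9]`, and between which named atoms?

As drawn, from left to right, this step is an addition of a carboxylic acid to a carbodiimide over a ring of six, giving the O-acylisourea.

Two molecules stand on the left. In the carbodiimide `CN=[C:5]=[N:3]C`, C5 is the carbon between the two nitrogens, and each nitrogen carries one methyl group, N3 among them. In the acid `[O:6]=[C:7]([OH:9])C(F)F`, a difluoromethyl group sits on the carboxyl carbon C7. O6 is the carbonyl oxygen of that carboxyl group, and O9 is its hydroxyl oxygen, which bears H9. One molecule stands on the right, the O-acylisourea `C/N=C(/NC)OC(=O)C(F)F`.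

Two bonds are new on the product side. N3-H9 forms, so N3 carries a hydrogen beside its methyl group. C5-O6 forms, and this bond links the two former molecules through the oxygen that was the carbonyl oxygen of the acid. One bond is gone: O9-H9 breaks. The double bonds of the drawing change places as well. N3-C5 drops to a single bond. O6-C7 drops to a single bond, and C7-O9 rises to a double bond. The two oxygens of the carboxyl group have exchanged roles: O9 is the carbonyl oxygen of the product, and O6 is the oxygen bridging C7 and C5.

Throughout this class two molecules become one; the geometries, the harmonic frequencies and the energies all come from one level, B3LYP-D3(BJ)/def2-SVP in the gas phase; both reaction energies are taken between the separate, relaxed molecules of the two sides, the reactant side's energy being taken off the product side's. This step's reaction energy is -21.2 kcal/mol in electronic energy and -18.4 kcal/mol with zero-point energy: a correction of +2.8 kcal/mol. The correction is a change in zero-point energy, the energy that every vibration keeps even at absolute zero: one molecule made from two has more vibrations than the two had together. Whatever the class, over 22,029 computed steps in which two molecules become one, the largest with 28 non-hydrogen atoms, the corrections have their median at +4.5 kcal/mol; +3.4 kcal/mol to +5.6 kcal/mol holds four in five; a step of an unknown class can go by this: add 4.5 kcal/mol to its electronic reaction energy, give or take 1.1 kcal/mol. That margin comes from the classes counted, most of them cycloadditions, and holds less often outside them. Counting this class alone, 49 steps give a median correction of +2.6 kcal/mol, four in five between +2.4 kcal/mol and +2.9 kcal/mol; this step's own correction lies inside that range. The class's rule gives a further step's reaction energy with zero-point energy as its electronic reaction energy plus 2.6 kcal/mol, give or take 0.3 kcal/mol (how far that range reaches from its median); it is the correction's spread that the margin measures: how accurate the reaction energy is at this level is another matter. On this step the coarser rule gives -16.7 kcal/mol against -18.4 kcal/mol computed: 1.7 kcal/mol apart, outside the coarser rule's margin of 1.1 kcal/mol. The class's rule yields -21.2 kcal/mol plus 2.6 kcal/mol, that is -18.6 kcal/mol, and leaves 0.2 kcal/mol to the computed -18.4 kcal/mol: inside the class's margin of 0.3 kcal/mol; the nearer estimate is the class's.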